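`N#CC[N:6]=[N+:7]=[N-:5].C=CC[CH:4]=[CH2:2]`

How far along its path does the saddle point of this azide and diene step lie, and does that go with its class?

Begin with the ring of five reacting atoms at the saddle point, N6, N7, N5, C2 and C4, and read them off the reaction as drawn: `N#CC[N:6]=[N+:7]=[N-:5].C=CC[CH:4]=[CH2:2]>>C=CC[C@H:4]1[N:6](CC#N)[N:7]=[N:5][CH2:2]1`. As drawn, from left to right, this step is a 1,3-dipolar cycloaddition of an azide to an alkene.

Take the azide. It holds a chain of three nitrogens, N6, N7 and N5, with N7 in the middle carrying the formal positive charge and N5 at the end carrying the formal negative charge. N6 is the nitrogen with a substituent, a cyanomethyl group: one methylene carbon is joined to N6, and a cyano group sits on that methylene. N5 bears no group, and neither does N7.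

Now the diene, a chain of five carbons with a double bond at each end and one methylene between them. Of its two double bonds, the one that reacts is C4-C2. C2 is a terminal methylene, with two hydrogens and no other group. C4 carries one hydrogen and an allyl group, which is the rest of the chain: the central methylene and the other double bond. That other double bond stands unchanged on both sides of the reaction, and none of its atoms is a reacting atom.

Between the two sides, two bonds form and none breaks. N6-C4 forms, joining the substituted nitrogen of the azide to the substituted carbon of the reacting double bond. N5-C2 forms, joining the bare end of the azide to the methylene end. N6-N7 drops to a single bond, and C4-C2 drops to a single bond.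

In the product these atoms are closed into a ring, N7 and N5 are drawn with a double bond between them, and no formal charges remain. N6 is bonded to C4, to N7 and to the methylene of the cyanomethyl group. C4 holds four different neighbours, namely N6, C2, a hydrogen and the allyl group, and it is drawn with one configuration. The two substituents therefore stand on neighbouring ring atoms, the cyanomethyl group on N6 and the allyl group on C4.

How far a bond has come means the share that it has made of its change in Wiberg bond order between the path's two ends; energies are electronic, at B3LYP-D3(BJ)/def2-SVP, in the gas phase, counted from the complex of the two partners. 16.8 kcal/mol is the barrier, -25.8 kcal/mol the reaction energy. The saddle point has N6-C4 at 2.20 Å (bond order 0.29) and N5-C2 at 2.09 Å (bond order 0.40). At the saddle point the two forming bonds have come 35% of their way on the mean; its class, 434 steps computed alike, has a median of 35%, with eight of ten from 26% to 39%: this step lies inside that span. Halved at the median of their reaction energies, -21.0 kcal/mol, these steps show a median of 34% at the saddle points of the more downhill half and of 37% in the other half: in this class the bonds have come less far at the saddle points of the more downhill steps; this step is of the more downhill half. Three classes computed alike, in the order of their median reaction energies, each with that median and with the median of how far the bonds have come at its saddle points: 1,461 steps of the kind a 1,3-dipolar cycloaddition of a nitrile oxide to an alkene: -34.6 kcal/mol, 26%; this step's own class, 434 steps: -21.0 kcal/mol, 35%; 508 steps of the kind a [1,5]-sigmatropic hydrogen shift: -3.4 kcal/mol, 49%. In this step's class the bonds have come within 9 points of the class's median in eight of ten or more of the steps: so much to allow for on a next step of the class; less far the more downhill that next step is. At the more reliable ωB97M-V/def2-TZVP the median reaction energy for the 1,3-dipolar cycloaddition of a nitrile oxide to an alkene would be about -45 kcal/mol in place of -34.6 kcal/mol.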